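`[cH:5]1[cH:1][n:4][n:9][cH:6][n:11]1.COC(=O)[CH:7]=[CH2:10]>>COC(=O)[C@@H:7]1[C@H:6]2[N:9]=[N:4][C@H:1]([CH:5]=[N:11]2)[CH2:10]1`

`[cH:5]1[cH:1][n:4][n:9][cH:6][n:11]1.[CH2:10]=[CH2:7]>>[CH:5]1=[N:11][C@@H:6]2[N:9]=[N:4][C@H:1]1[CH2:10][CH2:7]2`

One class holds both reactions shown: taken from left to right as drawn, either one is a Diels-Alder reaction of an azine with an alkene or allene.

The methoxycarbonyl member has a methoxycarbonyl group on C7 of the alkene, and the hydrogen member has a hydrogen atom there. On the left-hand side of each reaction stand two molecules: the triazine ring, built from C1, N4, N9, C6, N11 and C5, and an alkene with its double bond between C10 and C7, which is methyl acrylate in the methoxycarbonyl member and ethene in the hydrogen member. On the right-hand side of each stands one bicyclic molecule. It has two new bonds, C1-C10 and C6-C7, and these make C1 and C6 the bridgeheads of three two-atom bridges. C10-C7 drops to a single bond, as do C1-N4, N9-C6, C5-C1 and C6-N11, while N4-N9 and C5-N11 rise to double bonds. No link between two atoms is gone. The changed group stands directly on C7, an atom of the new bond C6-C7. On the left-hand side it is a substituent of the alkene carbon; on the right-hand side it sits on the C10-C7 bridge, next to the bridgehead C6.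

The structures of reactants and products were optimised once, at B3LYP-D3(BJ)/def2-SVP, and their harmonic frequencies come from that level too; which member has the lower, that is the more negative, reaction energy is said only for differences above 1.0 kcal/mol; right-hand side less left-hand side, taken between the separate, relaxed molecules of the two sides: that is either member's reaction energy; neither the level nor the medium changes: each number is a reaction energy at B3LYP-D3(BJ)/def2-SVP in the gas phase; free energy is meant at 298.15 K, with each molecule as an ideal gas at 1 atm; two molecules end as one in both reactions: translation and rotation are given up for vibration, a loss of entropy that the free energy counts and the electronic energy does not.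

The methoxycarbonyl member has a reaction energy of -15.9 kcal/mol in electronic energy, the hydrogen member one of -18.0 kcal/mol; the difference comes to 2.1 kcal/mol, and the lower value belongs to the hydrogen member.

The methoxycarbonyl member's reaction energy in free energy amounts to 1.9 kcal/mol, the hydrogen member's to -1.0 kcal/mol; the two differ by 2.9 kcal/mol, with the hydrogen member the lower.

Run the hydrogen member's reaction forwards and the methoxycarbonyl member's backwards, on paper: the energy of that exchange is the hydrogen member's reaction energy less the methoxycarbonyl member's.

The shifts from electronic energy to free energy are +17.8 kcal/mol (the methoxycarbonyl member) and +17.0 kcal/mol (the hydrogen member); the difference was -2.1 kcal/mol and becomes -2.9 kcal/mol: a change of 0.8 kcal/mol.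

In this class, where 319 pairs of 277 reactions are counted, signs aside, the median is 18.9 kcal/mol for a reaction energy's shift and 0.6 kcal/mol for a difference's change, and 1.1 kcal/mol bounds the change in eight pairs out of ten; for the 233 pairs that can be ranked in electronic energy, the ranking in free energy is the same in 213, reversed in none and too close to call in 20; this pair is one of the pairs counted for the class.

On a further pair from this class, carry the difference in electronic energy over unchanged; eight times out of ten the difference in free energy lies within 1.1 kcal/mol of that; in 213 of the 233 ranked pairs the lower member stays the same; for a single reaction energy the median shift is 18.9 kcal/mol: at least twice a difference's 0.6 kcal/mol; the accuracy of the harmonic treatment is not what these counts test.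

Held against that rule, this pair's difference changes by 0.8 kcal/mol, within the rule's 1.1 kcal/mol; in electronic energy as in free energy, the lower reaction energy belongs to the hydrogen member.

How often such an estimate holds was counted on some computed cases of the class; for further cases it may hold less often.

B3LYP-D3(BJ)/def2-SVP puts the electronic reaction energies too high: on the same geometries ωB97M-V/def2-TZVP gives -19.3 kcal/mol for the methoxycarbonyl member and -21.1 kcal/mol for the hydrogen member. In free energy that makes -1.5 kcal/mol for the methoxycarbonyl member, too near zero to call uphill or downhill.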